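In `c1ccc([C:9]#[N+:7][S-:3])cc1` a phenyl group sits on C9, N7 stands between C9 and S3, and S3 carries no substituent. N7 bears the formal positive charge and S3 the formal negative charge, and C9-N7 is drawn as a triple bond. In the alkene `C[C:1](CC#N)=[CH2:8]` C8 is a bare methylene end, double-bonded to C1, while C1 bears a methyl group and a cyanomethyl group and has no hydrogen. The cyano group is attached to C1 through a methylene group. Each end of one molecule can meet either end of the other, so two pairings exist.

The path with the substituted carbon at carbon joins C9 to C1 and S3 to C8, as drawn in `c1ccc([C:9]#[N+:7][S-:3])cc1.C[C:1](CC#N)=[CH2:8]>>C[C@:1]1(CC#N)[C:9](c2ccccc2)=[N:7][S:3][CH2:8]1`. Here C9-C1 forms and S3-C8 forms, and the ring of `C[C@@:1]1(CC#N)[CH2:8][S:3][N:7]=[C:9]1c1ccccc1` runs through C1, C9, N7, S3 and C8. The path with the substituted carbon at sulfur joins C9 to C8 and S3 to C1, as drawn in `c1ccc([C:9]#[N+:7][S-:3])cc1.C[C:1](CC#N)=[CH2:8]>>C[C@:1]1(CC#N)[S:3][N:7]=[C:9](c2ccccc2)[CH2:8]1`. Here C9-C8 forms and S3-C1 forms, and the ring of `C[C@@:1]1(CC#N)[CH2:8][C:9](c2ccccc2)=[N:7][S:3]1` runs through C1, S3, N7, C9 and C8. Each product holds a five-membered ring. C1 becomes a quaternary carbon in either product. In both, C1-C8 drops to a single bond, and C9-N7 is drawn double in the products. The two paths differ in one respect: C1 ends up beside the phenyl-bearing C9 or beside S3.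

The forecaster reasoned that joining C9 to C1 would set the phenyl-bearing carbon directly against the doubly substituted carbon. It judged that the long bonds of sulfur would tolerate C1 far better than the carbon end of the dipole could. It thought that the alkyl groups on C1 would push density outward and that C8 would carry the larger coefficient of the nucleophilic orbital. It reasoned that C9 would be the electrophilic terminus and that the best orbital match would pair C9 with C8 and S3 with C1. The forecaster expected that the path with the substituted carbon at sulfur would have the lower barrier.

What follows is electronic energy at ωB97M-V/def2-TZVP on geometries from B3LYP-D3(BJ)/def2-SVP in the gas phase, with each barrier counted from the separated molecules, wherever nothing else is named. The blind forecast that the substituted carbon at sulfur path would have the lower barrier does not hold: the barrier in electronic energy above the separated molecules at ωB97M-V/def2-TZVP//B3LYP-D3(BJ)/def2-SVP in the gas phase on the substituted carbon at sulfur path, 10.4 kcal/mol, and that on the substituted carbon at carbon path, 11.4 kcal/mol, are about the same.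

Each path can now be followed to its saddle point. Take the path that joins C9 to C1. Its optimised saddle point has lengths of 2.29 Å for C9-C1 and 2.57 Å for S3-C8 at the transition state of the substituted carbon at carbon path. Bond orders are Wiberg bond orders in the IAO basis, at B3LYP-D3(BJ)/def2-SVP. On average the two forming bonds stand at 32% of their change in bond order at the transition state of the substituted carbon at carbon path, with a synchronicity of 0.92 at the transition state of the substituted carbon at carbon path.

The path that joins C9 to C8 comes next. The calculation locates its saddle point with lengths of 2.23 Å for C9-C8 and 2.81 Å for S3-C1 at the transition state of the substituted carbon at sulfur path. On average the two forming bonds stand at 27% of their change in bond order, with a synchronicity of 0.90 at the transition state of the substituted carbon at sulfur path.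

With both saddle points in view, the question returns to the barriers. The barrier in electronic energy above the separated molecules at ωB97M-V/def2-TZVP//B3LYP-D3(BJ)/def2-SVP in the gas phase of the substituted carbon at carbon path and that of the substituted carbon at sulfur path lie 1.0 kcal/mol apart, which counts as about the same. Set side by side, the substituted carbon at sulfur path and the substituted carbon at carbon path lie too close to name a winner.

What, then, can be said of the two transition states themselves? On the balance between the two forming bonds of each path, the synchronicity at the transition state of the substituted carbon at sulfur path, 0.90, and that at the transition state of the substituted carbon at carbon path, 0.92, are about the same. As for the position along the path, the transition state is early in both paths.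

The products remain to be compared. The reaction energy in electronic energy between the separate, relaxed molecules of the two sides at ωB97M-V/def2-TZVP//B3LYP-D3(BJ)/def2-SVP in the gas phase on the substituted carbon at sulfur path, -52.1 kcal/mol, is lower than that on the substituted carbon at carbon path, -48.0 kcal/mol.

A second pair of barriers completes the account. The barrier in electronic energy above the separated molecules at B3LYP-D3(BJ)/def2-SVP in the gas phase on the substituted carbon at sulfur path, 5.4 kcal/mol, is lower than that on the substituted carbon at carbon path, 7.2 kcal/mol.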